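`[CH:7]#[N+:3][NH-:6].CC(C)O[CH:5]=[CH2:1]`

You have two bonds to make here, C7-C5 and N6-C1, and none to break outright: `[CH:7]#[N+:3][NH-:6].CC(C)O[CH:5]=[CH2:1]>>CC(C)O[C@H:5]1[CH:7]=[N:3][NH:6][CH2:1]1`. As drawn, from left to right, this step is a 1,3-dipolar cycloaddition of a nitrile imine to an alkene.

What are the two molecules? On the left you have `[CH:7]#[N+:3][NH-:6]`, the nitrile imine, a chain of three heavy atoms. C7 carries one hydrogen and is drawn with a triple bond to N3. N3 bears the formal positive charge, and N6, bonded to N3, bears one hydrogen and the formal negative charge. Its partner is `CC(C)O[CH:5]=[CH2:1]`, isopropyl vinyl ether. The double bond of this alkene runs between C5 and C1. C5 carries one hydrogen and the oxygen of the isopropoxy group, and C1 is the methylene end.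

Where do the new bonds go? C7, the carbon end of the nitrile imine, meets C5, the alkene carbon with the oxygen on it. N6, the nitrogen end, meets C1, the methylene end. What pays for those two new bonds on the drawn structures? C5-C1 drops to a single bond, and C7-N3, a triple bond on the left, is a double bond on the right.

And what do you get? The product is `CC(C)O[C@H:5]1[CH:7]=[N:3][NH:6][CH2:1]1`, a five-membered ring closed by the two new bonds. C5 is now a ring carbon with a drawn stereocentre, bearing the isopropoxy oxygen and one hydrogen. C7 and N6 each carry their one hydrogen, C1 is a ring methylene, and the formal charges are gone.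

Electronic energies in the gas phase, barriers from the separated molecules; both levels on geometries from B3LYP-D3(BJ)/def2-SVP. Between B3LYP/def2-SVP and B3LYP-D3(BJ)/def2-SVP this step's barrier moves by -5.8 kcal/mol: from 15.2 kcal/mol to 9.4 kcal/mol. That move has a median of -6.6 kcal/mol in its class (173 steps computed alike) and runs from -7.9 kcal/mol to -5.7 kcal/mol in eight of ten: this step lies inside that span. In eight of ten or more of these steps the class's median, added to the barrier at B3LYP/def2-SVP, gave the barrier at B3LYP-D3(BJ)/def2-SVP to within 1.3 kcal/mol: on a next step of the class computed alike allow for that much. For this step the sum is 8.6 kcal/mol and the barrier at B3LYP-D3(BJ)/def2-SVP 9.4 kcal/mol: 0.8 kcal/mol apart, within the allowance; without the median added the miss is 5.8 kcal/mol; this step is one of the 173 steps counted.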